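`S(=O)([CH2:4][C@H:8]1[CH2:2][CH2:5][C@H:9]([NH:7]C(c2[nH]c3c(c2)cc(Cl)cc3)=O)[C@H:3]([NH:6]C(=O)c2nc3CCN(Cc3s2)C)[CH2:1]1)(C)=O`

We begin with the groups on the ring: N6 on C3 is an amide nitrogen leading to the fused thiazole system, N7 on neighbouring C9 leads through another amide to the chlorinated indole, and C4 on C8 is a methylene bearing the methylsulfonyl group. Here is the whole molecule: `S(=O)([CH2:4][C@H:8]1[CH2:2][CH2:5][C@H:9]([NH:7]C(c2[nH]c3c(c2)cc(Cl)cc3)=O)[C@H:3]([NH:6]C(=O)c2nc3CCN(Cc3s2)C)[CH2:1]1)(C)=O`. The motion is a cyclohexane ring leaving its chair. C3 and C9 are bonded to each other, while C1 links C3 to C8, and C1, C2 and C5 carry no substituents. The origin of coordinates and energies is OrbMol v2, which is a neural network potential. Which of these groups stand axial and which equatorial in the chair we start from? The chair is the one in which N6 on C3 is axial, C4 on C8 is equatorial and N7 on C9 is equatorial. What shape does the ring reach, and how deep does its pucker go? The two minima are a chair and a twist-boat. The ring's puckering amplitude moves from 0.57 Å through 0.60 Å at the saddle point to 0.77 Å. What does this journey cost in energy? The scale is gas-phase electronic energy, from the starting form. From the chair, we face a climb of 11.2 kcal/mol to the saddle point. The path started from a single starting conformer. The end lies 6.7 kcal/mol above the start. The twist-boat faces 4.5 kcal/mol for the reverse step. We keep in mind what stands behind these numbers. The potential mimics ωB97M-V/def2-TZVPD. Whether this chair is the lower of the two was not computed. Other ways out of this chair, and the other chair, were not computed.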